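We begin with what is drawn on the board, `C[SiH:2](C)[O:9]/[C:1](=[CH:6]\[C:8](=[O:7])c1ccoc1)C(F)(F)F` and `C[SiH:2](C)[O:9]/[C:1](=[CH:6]\[C:8](=[O:7])C(F)F)C(F)(F)F`. Reading along the chain of either one, a dimethylsilyl group sits on O9, O9 sits on C1, C1 carries a trifluoromethyl group and a double bond to C6, and C6 is joined to C8, the carbonyl carbon that bears O7. For the 3-furyl member the whole step is `C[SiH:2](C)[O:9]/[C:1](C(F)(F)F)=[CH:6]\[C:8](c1ccoc1)=[O:7]>>C[SiH:2](C)[O:7]/[C:8](c1ccoc1)=[CH:6]\[C:1](C(F)(F)F)=[O:9]`. Silicon travels from one oxygen to the other: O7-Si2 forms and O9-Si2 breaks. Along the chain, C8-C6 and C1-O9 each rise to a double bond, while O7-C8 and C6-C1 each drop to a single bond.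

The trifluoromethyl group stays on C1 in both members. The one change stands on C8: a 3-furyl group in one member, a difluoromethyl group in the other. Two of the bonds that change meet at C8, and O7, the oxygen that receives silicon, hangs directly on it.

What should that change do? From the structures one would expect the furyl ring to push electron density into the C8 carbonyl and to make O7 a better donor toward silicon. The forecaster reasoned that the emerging C8-C6 double bond would extend the conjugation of the ring. For the difluoromethyl member the forecaster expected the fluorines to pull density out of the carbonyl and to leave O7 a weaker nucleophile toward silicon. The loosening of the departing bond by the trifluoromethyl group should cancel between the two. The forecaster concluded that the 3-furyl member would have the lower barrier, and it expected a clear margin between the two.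

What follows is electronic energy at ωB97M-V/def2-TZVP on geometries from B3LYP-D3(BJ)/def2-SVP in the gas phase wherever nothing else is named, with each barrier counted from the reactant at its lowest located minimum. The blind forecast that the 3-furyl member would have the lower barrier holds: the barrier in electronic energy above the reactant at its lowest located minimum at ωB97M-V/def2-TZVP//B3LYP-D3(BJ)/def2-SVP in the gas phase for the difluoromethyl member, 11.7 kcal/mol, is higher than that for the 3-furyl member, 8.7 kcal/mol. As for the size of the gap, the blind forecast of 2.0 kcal/mol for the gap by which the 3-furyl member would lie below the other, both barriers taken in electronic energy above the reactant at its lowest located minimum at ωB97M-V/def2-TZVP//B3LYP-D3(BJ)/def2-SVP in the gas phase, came out 1.0 kcal/mol too small, which counts as a hit. Written on the board as a single line, the barrier in electronic energy above the reactant at its lowest located minimum at ωB97M-V/def2-TZVP//B3LYP-D3(BJ)/def2-SVP in the gas phase of the 3-furyl member lies 3.0 kcal/mol below that of the difluoromethyl member.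

Now we look at each transition state, where silicon stands between the two oxygens. The bond orders are of Wiberg's kind, in the IAO basis, at B3LYP-D3(BJ)/def2-SVP. We put our ruler on the silicon bridge, taking the bond to O7 and then the bond to O9: O7-Si2 at the transition state of the 3-furyl member, 1.95 Å, and O9-Si2, 1.93 Å, are about the same. We move the ruler across the board: O7-Si2 at the transition state of the difluoromethyl member, 1.98 Å, and O9-Si2, 1.95 Å, are about the same. Setting the two structures side by side, the two members are about the same in the O7-Si2 distance, the O9-Si2 distance, the share of its change in bond order that O7-Si2 has made and the share of its change in bond order that O9-Si2 has made, all at the transition state. For the place of the saddle point along the path, the transition state is central in both members.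

Next we go to the end of the step, with silicon settled on O7: the reaction energy in electronic energy between the separate, relaxed molecules of the two sides at ωB97M-V/def2-TZVP//B3LYP-D3(BJ)/def2-SVP in the gas phase for the difluoromethyl member, 0.0 kcal/mol, and that for the 3-furyl member, 0.7 kcal/mol, are about the same. One line remains for the board, from the geometry's own level: the barrier in electronic energy above the reactant at its lowest located minimum at B3LYP-D3(BJ)/def2-SVP in the gas phase for the difluoromethyl member, 11.0 kcal/mol, is higher than that for the 3-furyl member, 8.4 kcal/mol.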